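`CC(C)/[CH:7]=[S+:3]/[O-:8].C[C:5](C(F)(F)F)=[CH2:4]`

Question: what does the group on C5 of the alkene do to this ring closure, and what differs at the two transition states?

The single change is that group: one alkene bears a trifluoromethyl group on C5, the other a methoxy group, and everything else stays the same. The trifluoromethyl member is drawn as `CC(C)/[CH:7]=[S+:3]/[O-:8].C[C:5](C(F)(F)F)=[CH2:4]>>CC(C)[C@@H:7]1[S:3][O:8][CH2:4][C@@:5]1(C)C(F)(F)F`. The methoxy member takes `[CH2:4]=[C:5](C)OC` as its alkene, with the same partner `CC(C)/[CH:7]=[S+:3]/[O-:8]`. Reading the drawing, two bonds form: C7-C5 and O8-C4. C5-C4 drops to a single bond, and C7-S3 drops to a single bond as well. The product ring holds five atoms: C7, S3, O8, C4 and C5. The varied group therefore stands directly on an atom that gains a bond, and C4 is its neighbour across the alkene.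

This leaves three questions. How high is the barrier in each member? How far has each new bond come at each transition state? What charge sits on each alkene carbon there?

The barrier comes before the rest, and for it one convention applies: unless something else is named, an energy here is an electronic energy at ωB97M-V/def2-TZVP on geometries from B3LYP-D3(BJ)/def2-SVP in the gas phase and a barrier is counted from the separated molecules. Passing between the two groups, from the methoxy member to the trifluoromethyl member the barrier in electronic energy above the separated molecules at ωB97M-V/def2-TZVP//B3LYP-D3(BJ)/def2-SVP in the gas phase goes down by 9.1 kcal/mol, from 29.9 kcal/mol to 20.8 kcal/mol.

Now the two transition states, where bond orders are Wiberg bond orders in the IAO basis and charges are IAO charges, at B3LYP-D3(BJ)/def2-SVP. The group stands on C5. The bond to ask about now is C7-C5. In the calculation, C7-C5 has covered 40% of the way to its product bond order at the transition state of the methoxy member, while C7-C5 has covered 35% of the way to its product bond order at the transition state of the trifluoromethyl member.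

Then comes the other new bond, O8-C4. Within the methoxy member, at the transition state of the methoxy member, O8-C4 and C7-C5 are about equally far along. Setting the two members side by side, the two members are about the same in the share of its change in bond order that O8-C4 has made, the charge on C7 and the charge on O8, all at the transition state.

The alkene carbons remain. On the carbon that bears the group, the charge on C5 at the transition state of the trifluoromethyl member, -0.10 e, is more negative than that at the transition state of the methoxy member, 0.17 e. Across the alkene, the charge on C4 at the transition state of the trifluoromethyl member, -0.16 e, is more positive than that at the transition state of the methoxy member, -0.23 e.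

The step ends at the saturated ring, and there the reaction energy in electronic energy between the separate, relaxed molecules of the two sides at ωB97M-V/def2-TZVP//B3LYP-D3(BJ)/def2-SVP in the gas phase for the trifluoromethyl member, -32.3 kcal/mol, is lower than that for the methoxy member, -26.6 kcal/mol. Beside the barriers above stands a second pair: the barrier in electronic energy above the separated molecules at B3LYP-D3(BJ)/def2-SVP in the gas phase for the methoxy member, 17.2 kcal/mol, is higher than that for the trifluoromethyl member, 8.5 kcal/mol.

Does the charge on C4 go along with the barrier in this pair?

In this pair the lower barrier in electronic energy above the separated molecules at ωB97M-V/def2-TZVP//B3LYP-D3(BJ)/def2-SVP in the gas phase goes with the less negative charge on C4 at the transition state.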